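Look at the two molecules in front of you, `O=C(C(F)(F)F)/[CH:6]=[S+:5]/[O-:7]` and `FC[C:3]#[CH:2]`. Start with the first one. C6 carries a hydrogen and a carbonyl group, and that carbonyl carbon bears a trifluoromethyl group. C6 is double-bonded to S5, and S5 is bonded to O7; S5 has the formal positive charge, O7 the formal negative one. Now the second molecule. C3 and C2 share the triple bond; C3 carries a fluoromethyl group, and C2 ends the chain with a hydrogen.

Here is the reaction as drawn: `O=C(C(F)(F)F)/[CH:6]=[S+:5]/[O-:7].FC[C:3]#[CH:2]>>O=C(C(F)(F)F)[C@H:6]1[S:5][O:7][CH:2]=[C:3]1CF`. Read the right-hand side with me. C6-C3 forms, O7-C2 forms, C6-S5 drops to a single bond, and C2-C3 drops to a double bond. The carbonyl group and the fluoromethyl group end up on neighbouring atoms, C6 and C3, of a ring of five atoms. As drawn, from left to right, this step is a 1,3-dipolar cycloaddition of a sulfine (a thiocarbonyl oxide) to an alkyne. This sulfine has two forms, and this step starts from the one with the larger group on carbon across from the oxygen; its barrier and reaction energy count from that form alone.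

So what stands open? How high is the barrier, and from what do you count that height? Here the level is ωB97M-V/def2-TZVP//B3LYP-D3(BJ)/def2-SVP in the gas phase, energies are told in electronic energy and a barrier is measured from the separated molecules, save where something else is named. For this step the calculation gives a 21.6 kcal/mol barrier in electronic energy above the separated molecules at ωB97M-V/def2-TZVP//B3LYP-D3(BJ)/def2-SVP in the gas phase.

Is that the one number to quote? Look at the zero. The two partners can also sit together as a complex, and the count can start there. Start from that complex and you have a 24.3 kcal/mol barrier in electronic energy above the complex of the two partners at ωB97M-V/def2-TZVP//B3LYP-D3(BJ)/def2-SVP in the gas phase.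

How far apart do the two zeros lie? Take the method that produced the geometries. Counted from the complex of the two partners the barrier in electronic energy at B3LYP-D3(BJ)/def2-SVP in the gas phase is 5.4 kcal/mol higher than counted from the separated molecules. Keep basis-set superposition in mind: with a double-zeta basis, partners that sit close use each other's basis functions, so the complex and the saddle point both come out a few kcal/mol too low relative to the separated molecules.

What happens when you leave the structures alone and change the method? In the calculation, keeping the structures of the saddle point and of the minima on both sides as B3LYP-D3(BJ)/def2-SVP gave them, the barrier in electronic energy above the separated molecules in the gas phase is 10.0 kcal/mol at B3LYP-D3(BJ)/def2-SVP, 18.3 kcal/mol at B3LYP-D3(BJ)/def2-TZVP, 9.9 kcal/mol at PBE0-D3(BJ)/def2-SVP, 18.8 kcal/mol at ωB97X-D/6-311+G(d,p) and 21.6 kcal/mol at ωB97M-V/def2-TZVP. Now set each one against the method of the geometries. Begin here: set against B3LYP-D3(BJ)/def2-SVP, PBE0-D3(BJ)/def2-SVP//B3LYP-D3(BJ)/def2-SVP moves the barrier, counted from the separated molecules, by 0.1 kcal/mol: the two values count as about the same; both barriers are in electronic energy in the gas phase. Next, set against B3LYP-D3(BJ)/def2-SVP, B3LYP-D3(BJ)/def2-TZVP//B3LYP-D3(BJ)/def2-SVP raises the barrier, counted from the separated molecules, by 8.3 kcal/mol; both barriers are in electronic energy in the gas phase. And the third comparison: set against B3LYP-D3(BJ)/def2-SVP, ωB97X-D/6-311+G(d,p)//B3LYP-D3(BJ)/def2-SVP raises the barrier, counted from the separated molecules, by 8.8 kcal/mol; both barriers are in electronic energy in the gas phase.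

Where does the step lead? The path has a reaction energy that comes to -57.8 kcal/mol in electronic energy between the minima at the two ends of the path at B3LYP-D3(BJ)/def2-SVP in the gas phase. The step has a reaction energy that comes to -49.2 kcal/mol in electronic energy between the minima at the two ends of the path at ωB97M-V/def2-TZVP//B3LYP-D3(BJ)/def2-SVP in the gas phase.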